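How far does the barrier of this step depend on the calculation behind it, and what should I allow for on the next one of its kind?

The bonds to be made and broken can be read off the reaction as drawn, `CC[C:1]#[N+:6][CH2-:5].COB(OC)[C:3]#[CH:7]>>CC[C:1]1=[N:6][CH2:5][C:3](B(OC)OC)=[CH:7]1`. The step drawn here, read from left to right, is a 1,3-dipolar cycloaddition of a nitrile ylide to an alkyne.

Two new bonds have to be made, C1-C7 and C5-C3, and no bond is broken. In the nitrile ylide, C5 is a methylene end with a formal negative charge. It is bonded to N6, which carries the formal positive charge, and C1 bears an ethyl group. The alkyne is a terminal one: C7 carries a hydrogen, and C3 carries a boron atom with two methoxy groups. C1-N6 is triple in the ylide and double in the product, and C7-C3 is triple in the alkyne and double in the product. The product is a neutral five-membered ring with the ring order C1, N6, C5, C3, C7. In it, C5 is a ring methylene with no formal charge, N6 is a neutral imine nitrogen, and the boron group stands on a ring alkene carbon.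

On geometries from B3LYP-D3(BJ)/def2-SVP throughout: electronic energies in the gas phase, with barriers from the complex of the two partners. From M06-2X/def2-TZVP to ωB97M-V/def2-TZVP this step's barrier goes from 6.4 kcal/mol to 6.2 kcal/mol: by -0.2 kcal/mol. Of its class 42 steps are computed alike: for them that move has a median of -0.2 kcal/mol, and eight of ten lie between -0.5 kcal/mol and +0.3 kcal/mol: this step lies inside that span. In the median the class hardly moves, by -0.2 kcal/mol: what matters is the allowance; for a next step of this class computed alike, add the class's median to its barrier at M06-2X/def2-TZVP and allow 0.5 kcal/mol either way for the barrier at ωB97M-V/def2-TZVP: the sum lay that near in eight of ten or more of the steps counted. If nothing is added, this step's barrier at M06-2X/def2-TZVP is 0.2 kcal/mol off the one at ωB97M-V/def2-TZVP; once the median is added the distance is 0.0 kcal/mol (the sum: 6.2 kcal/mol): within the allowance. This step is one of the 42 steps counted.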